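What sits on the reacting atoms of `CC(C)/[CH:1]=[S+:6]/[O-:7].C[C:9]#[C:2]c1ccccn1>>CC(C)[C@@H:1]1[S:6][O:7][C:2](c2ccccn2)=[C:9]1C`? C1 carries an isopropyl group and a hydrogen, and it is doubly bonded to S6, which carries O7. On the alkyne, C2 bears a pyridyl ring, joined through the ring carbon next to nitrogen, and C9 bears a methyl group.

As drawn, from left to right, this step is a 1,3-dipolar cycloaddition of a sulfine (a thiocarbonyl oxide) to an alkyne.

C1-C9 forms, O7-C2 forms, and C1-S6 drops to a single bond. C9-C2, a triple bond on the left, is a double bond on the right. The product holds a five-membered ring of C1, S6, O7, C2 and C9.

What would one guess for the climb from these structures alone? The forecaster reasoned that the sulfine would be a mediocre match for an unactivated internal alkyne. It thought the carbon end would be a weak nucleophile and the oxygen end a weak electrophile, which is probably the wrong way round, since in a sulfine the oxygen is normally the nucleophilic end. The forecaster expected the pyridyl ring on C2 to offer moderate help. The linear alkyne should also demand a distortion cost.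

For the overall energy, the forecaster reasoned that two new bonds would replace the alkyne pi bond and the weak carbon-sulfur pi bond. It expected conjugation between the ring alkene and the pyridyl ring to help as well. The weak sulfur-oxygen bond kept in the ring should count against the product. The forecaster concluded that the balance would be clearly downhill.

What has to be fixed before any figure can be trusted? The terms of the count: the level is ωB97M-V/def2-TZVP//B3LYP-D3(BJ)/def2-SVP in the gas phase and the energies are given in electronic energy, unless something else is named; a barrier is counted from the separated molecules. The saddle point stands at a barrier in electronic energy above the separated molecules at ωB97M-V/def2-TZVP//B3LYP-D3(BJ)/def2-SVP in the gas phase that comes to 22.9 kcal/mol. Concerning that height, the blind forecast of 23.0 kcal/mol for the barrier in electronic energy above the separated molecules at ωB97M-V/def2-TZVP//B3LYP-D3(BJ)/def2-SVP in the gas phase was 0.1 kcal/mol too high, which counts as a hit.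

Is bare electronic energy the only possible answer? Next in line stands a barrier in electronic energy with zero-point energy above the separated molecules at ωB97M-V/def2-TZVP//B3LYP-D3(BJ)/def2-SVP in the gas phase that comes to 24.1 kcal/mol. The enthalpy appears as a barrier in enthalpy above the separated molecules at ωB97M-V/def2-TZVP//B3LYP-D3(BJ)/def2-SVP in the gas phase that comes to 23.6 kcal/mol. And free energy? The calculation arrives at a barrier in free energy (harmonic, 1 atm) above the separated molecules at ωB97M-V/def2-TZVP//B3LYP-D3(BJ)/def2-SVP in the gas phase that comes to 37.9 kcal/mol. The low modes get their own treatment in a barrier in free energy (low modes after Grimme, 1 atm) above the separated molecules at ωB97M-V/def2-TZVP//B3LYP-D3(BJ)/def2-SVP in the gas phase that comes to 38.5 kcal/mol.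

The standard state of a free energy for dissolved molecules is the reference concentration at which each species is counted, conventionally a molar one. The harmonic treatment then stands at a barrier in free energy (harmonic, 1 M) above the separated molecules at ωB97M-V/def2-TZVP//B3LYP-D3(BJ)/def2-SVP in the gas phase that comes to 36.0 kcal/mol, and the low-mode treatment at a barrier in free energy (low modes after Grimme, 1 M) above the separated molecules at ωB97M-V/def2-TZVP//B3LYP-D3(BJ)/def2-SVP in the gas phase that comes to 36.6 kcal/mol.

Are the separated molecules the right zero, though? The two partners also form a complex, and from that minimum the calculation counts a barrier in electronic energy above the complex of the two partners at ωB97M-V/def2-TZVP//B3LYP-D3(BJ)/def2-SVP in the gas phase that comes to 27.3 kcal/mol. The same zero carries a barrier in free energy (harmonic, 1 atm) above the complex of the two partners at ωB97M-V/def2-TZVP//B3LYP-D3(BJ)/def2-SVP in the gas phase that comes to 30.5 kcal/mol.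

How far apart do the two zeros lie? Counted from the complex of the two partners the barrier in electronic energy at B3LYP-D3(BJ)/def2-SVP in the gas phase is 8.1 kcal/mol higher than counted from the separated molecules. The depth of the complex is no sharp number here: in a double-zeta basis close partners borrow each other's basis functions, and that lowers both the complex and the transition state by a few kcal/mol against the separated molecules.

Where does the step lead? The two sides show a -53.0 kcal/mol reaction energy in electronic energy between the separate, relaxed molecules of the two sides at ωB97M-V/def2-TZVP//B3LYP-D3(BJ)/def2-SVP in the gas phase. The blind forecast of -31.0 kcal/mol for the reaction energy in electronic energy between the separate, relaxed molecules of the two sides at ωB97M-V/def2-TZVP//B3LYP-D3(BJ)/def2-SVP in the gas phase was 22.0 kcal/mol too high. The path itself ends with a -48.6 kcal/mol reaction energy in electronic energy between the minima at the two ends of the path at ωB97M-V/def2-TZVP//B3LYP-D3(BJ)/def2-SVP in the gas phase. The same path shows a -58.3 kcal/mol reaction energy in electronic energy between the minima at the two ends of the path at B3LYP-D3(BJ)/def2-SVP in the gas phase.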